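`C[CH:4]=[N+:2]=[N-:1].CS[CH:8]=[CH2:6]`

Let us draw the ring on the board: five atoms, going round as C4, N2, N1, C6, C8 and back to C4. Three of them come from one molecule, `C[CH:4]=[N+:2]=[N-:1]`, where C4 carries a methyl group and a hydrogen, N2 has the formal positive charge and N1, at the end of the chain, the formal negative one. The other two come from `CS[CH:8]=[CH2:6]`, where C8 carries the methylthio group and C6 is the plain methylene end. The product is `CS[C@@H:8]1[C@@H:4](C)[N:2]=[N:1][CH2:6]1`, a five-membered ring in which the methyl-bearing carbon and the sulfur-bearing carbon are neighbours.

What must happen can be read from the drawings. C4-C8 forms. N1-C6 forms. C4-N2 drops to a single bond, and so does C8-C6. In the product N2 and N1 are drawn with a double bond between them and with no formal charges.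

We write our questions in the corner of the board. Does the path have one stage or several? Where along it does the transition state lie? How do the two new bonds stand relative to one another at the top? How high is the top?

We need two conventions for the walk. On the bonds, by bond order is meant the Wiberg bond order in the IAO basis. On the energies, unless something else is named, an energy here is an electronic energy at B3LYP-D3(BJ)/def2-SVP in the gas phase, and a barrier is counted from the complex of the two partners.

We start at the reactant end and look at the two gaps that have to close, from C4 across to C8 and from N1 across to C6. The calculation gives us this much there: 2% into the stretch of the path in which the bonds change, the electronic energy at B3LYP-D3(BJ)/def2-SVP in the gas phase stands at 6.5 kcal/mol above the complex of the two partners; C4-C8 is 2.73 Å long (bond order 0.05), N1-C6 is 2.67 Å long (0.06).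

Now the shape of the walk as a whole. According to the calculation, the path has a single stage. As for the place of the top, the transition state comes at 43% of the stretch of the path in which the bonds change, and judged by how far the bond changes have come, the transition state is early. We then ask about the two new bonds at that place, and the calculation says that at the transition state, C4-C8 and N1-C6 are about equally far along.

How high is that top? For the path we are walking, the calculation gives a barrier of 15.2 kcal/mol in electronic energy above the complex of the two partners at B3LYP-D3(BJ)/def2-SVP in the gas phase. Beside it we write the value from the second treatment on the same geometries, which is a barrier of 16.4 kcal/mol in electronic energy above the complex of the two partners at ωB97M-V/def2-TZVP//B3LYP-D3(BJ)/def2-SVP in the gas phase.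

We step over the top and go on to the product end. The things to look at are the same two contacts, now as ring bonds, and the energy that goes with them. Here the calculation finds that 96% into the stretch of the path in which the bonds change, the electronic energy at B3LYP-D3(BJ)/def2-SVP in the gas phase stands at -20.5 kcal/mol above the complex of the two partners; C4-C8 is 1.62 Å long (bond order 0.94), N1-C6 is 1.68 Å long (0.89).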